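Here is the problem we put on the whiteboard. Take `[H]/N=[N:7]/[CH:6]=C.[H]/N=[CH:8]/[NH2:3]>>[H]/N=[CH:8]/[CH:6]=C.[H]/N=[N:7]/[NH2:3]`, in which two chains exchange their end groups. Barriers are counted from the separate reactants, each as the data set optimised it on its own; unless something else is named they are given in electronic energy, in the gas phase, at B3LYP-D3/TZVP. The RGD1 data set gives the energies, at B3LYP-D3/TZVP; ours, on the set's geometries, are the bond orders and charges, at B3LYP-D3(BJ)/def2-SVP; the set assigned the saddle point to this reaction with a trained classifier, and it reports no path followed from it at a DFT level. How high is the barrier in that convention, and where does the transition state lie between the two sides?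

We read the structures before anything else. In `[H]/N=[N:7]/[CH:6]=C` the vinyl carbon C6 is bonded to the azo nitrogen N7. In `[H]/N=[CH:8]/[NH2:3]` the imine carbon C8 carries the amino nitrogen N3. On the product side, `[H]/N=[CH:8]/[CH:6]=C` has C8 bonded to C6, and `[H]/N=[N:7]/[NH2:3]` has N3 bonded to N7. So four bonds change: C8-C6 forms, N3-N7 forms, N3-C8 breaks, C6-N7 breaks. The four reacting atoms close a ring of four at the transition state, and every one of them trades one partner for another. No hydrogen changes its place.

What does that ring look like at the saddle point? The calculation gives 2.25 Å for C8-C6 and 1.52 Å for N3-N7 and 1.47 Å for N3-C8 and 2.06 Å for C6-N7 at the transition state.

How much bonding sits in each of the four edges? We need a definition here: by bond order is meant the Wiberg bond order in the IAO basis, by charge the IAO charge, at B3LYP-D3(BJ)/def2-SVP on the data set's geometries. For the two forming bonds the calculation finds that the bond order of C8-C6 at the transition state, 0.26, is smaller than that of N3-N7, 0.89. For the two breaking bonds it finds that the bond order of N3-C8 at the transition state, 0.90, is larger than that of C6-N7, 0.42.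

How far has each bond come, set against its own change between reactant and product? On the forming pair: C8-C6 has made 24% of its change in bond order at the transition state, and N3-N7 has made 74% of its change in bond order. On the breaking pair: N3-C8 has made 25% of its change in bond order, and C6-N7 has made 63% of its change in bond order. The two bonds at C8 can be set side by side: N3-C8 and C8-C6 are about equally far along at the transition state.

Where does that place the saddle point as a whole? In the calculation the four forming and breaking bonds have made 47% of their change in bond order on average at the transition state, and the saddle point is central.

Now the height, which is what we were asked for. For the forward direction the calculation gives a barrier of 90.6 kcal/mol in electronic energy at B3LYP-D3/TZVP in the gas phase (above the separate reactants, each as the data set optimised it on its own). How do the two sides compare in energy? The calculation gives a reaction energy in electronic energy at B3LYP-D3/TZVP in the gas phase (between the molecules of the two sides, each as the data set optimised it on its own) that comes to 11.4 kcal/mol. And what does the way back cost? For that direction it gives a reverse barrier in electronic energy at B3LYP-D3/TZVP in the gas phase (above the separate products, each as the data set optimised it on its own) that comes to 79.3 kcal/mol.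

In short: a barrier of 90.6 kcal/mol in electronic energy at B3LYP-D3/TZVP in the gas phase (above the separate reactants, each as the data set optimised it on its own); a central transition state.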